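The reactant is an open chain: an imine carbon that bears a formyl group and a vinyl arm ending in a primary amino group. In the product the formyl group sits on the carbon that bears the amino group, and the imine has become a ketenimine.

`[H]/[N:5]=[C:1]([CH:9]=O)/[CH:6]=[CH:4]\N>>N[CH:4]([CH:9]=O)[CH:6]=[C:1]=[NH:5]`

As drawn, C9-C4 forms and C1-C9 breaks.

In e, and in the order reactant end of the path, transition state, product end, the labelled atoms bear these IAO charges, at B3LYP-D3(BJ)/def2-SVP: C9 0.25, 0.20, 0.26; C1 0.11, 0.06, 0.21; C6 -0.28, -0.16, -0.29; C4 0.02, -0.08, -0.03; N5 -0.43, -0.38, -0.36. C6 is the chain carbon with one hydrogen that lies between the imine carbon and the carbon bearing the amino group; at the transition state C6 is more positive than at the reactant end of the path, by 0.12 e, and than at the product end, by 0.13 e. Taken together, the labelled atoms bear less charge, whatever its sign, at the transition state than at either end of the path.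

Bond by bond, the Wiberg order (IAO basis, at B3LYP-D3(BJ)/def2-SVP) at the reactant end of the path, the transition state, the product end: C9-C4 0.00, 0.34, 0.94; C1-C9 1.00, 0.35, 0.02; C1-C6 1.14, 1.22, 1.75; C1-N5 1.73, 2.04, 2.11; C6-C4 1.60, 1.23, 0.97. The formyl carbon C9 is the atom common to the two bonds that form or break, and at the transition state C1-C9, which breaks, has gone through 67% of its change in bond order, the most among the bonds that form or break, and C9-C4, which forms, through 36%, the least. Over the bonds that form or break (C9-C4 and C1-C9), and not over those that only change their order, the synchronicity at the transition state comes to 0.70; at 1 all of them would have gone through the same share of their change in bond order. Both neighbours of C6 in the chain are joined to it by changing bonds. Added up over the changing bonds that end at one atom, the Wiberg orders at the reactant end of the path, at the transition state and at the product end come to: C6 (C1-C6 and C6-C4): 2.74, 2.45, 2.72, lowest at the transition state. Of every 100 labelled carbon and hydrogen atoms, in the steps computed for this set as this one was, that have two or more changing bonds and are more positive at the transition state than at either end of the path, the sum of these bonds' orders is lowest at the transition state, by 0.10 or more against both ends, in 84, neither lowest nor highest by that much in 15, and highest in 1; C6 is one of the 84 with the lowest sum at the transition state. For the passage of the formyl group along the chain the calculation gives a 75.5 kcal/mol barrier in electronic energy above the minimum at the reactant end of the path at ωB97M-V/def2-TZVP//B3LYP-D3(BJ)/def2-SVP in the gas phase.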